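Which bonds change in `[H]/[N:8]=[C:3](/N)N(C)C[CH:6]([NH2:4])[CH3:1]>>[H]/[N:4]=[CH:6]/CN(C)[C:3](N)([NH2:8])[CH3:1]`, and what barrier does that step have in two kinds of calculation?

Two bonds have to be made, C1-C3 and N8-H4, and two have to be broken, C6-C1 and N4-H4. In the same step C6-N4 rises to a double bond and C3-N8 drops to a single bond. Steps of two public data sets, computed anew, with the same pattern of forming, breaking and order-changing bonds between the same elements make up its class.

Now read the reactant, `[H]/[N:8]=[C:3](/N)N(C)C[CH:6]([CH3:1])[NH2:4]`. Its centre is C3, a carbon that carries three nitrogens and no hydrogen: N8 by a double bond, an amino group by a single bond, and a tertiary nitrogen by a single bond. That tertiary nitrogen bears a methyl group and a methylene group, and the methylene group leads on to C6. C6 carries one hydrogen, the methyl group C1 and the nitrogen N4. N4 carries two hydrogens, and H4 is one of them, while N8 carries one hydrogen. The reactant is therefore a guanidine with a primary amine on its side chain.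

The step hands the methyl group C1 from C6 across to C3, and it hands H4 from N4 across to N8. At the saddle point the reacting atoms form a ring of six atoms, running C1, C3, N8, H4, N4, C6.

The product is `[H]/[N:4]=[CH:6]/CN(C)[C:3]([CH3:1])(N)[NH2:8]`. In it C3 bears four single bonds, to C1, to N8, to the amino group and to the tertiary nitrogen. N8 is now an amino nitrogen with two hydrogens. C6 holds one hydrogen, the methylene group and its double bond to N4, and N4 holds one hydrogen.

Geometries from B3LYP-D3(BJ)/def2-SVP; on them electronic energies in the gas phase, barriers from the minimum at the reactant end of the path. Between B3LYP/def2-SVP and B3LYP-D3(BJ)/def2-SVP this step's barrier moves by -2.7 kcal/mol: from 82.8 kcal/mol to 80.1 kcal/mol. Its class, 42 steps computed alike, has a median of -0.8 kcal/mol for that change, with eight of ten from -2.1 kcal/mol to +0.1 kcal/mol: this step lies under the lower end of that span. In eight of ten or more of these steps the class's median, added to the barrier at B3LYP/def2-SVP, gave the barrier at B3LYP-D3(BJ)/def2-SVP to within 1.3 kcal/mol: on a next step of the class computed alike allow for that much. This step's own sum, 82.0 kcal/mol, misses its barrier at B3LYP-D3(BJ)/def2-SVP by 1.9 kcal/mol: more than the allowance; with nothing added the two barriers lie 2.7 kcal/mol apart; this step is one of the 42 steps counted.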